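Let us start with what is drawn. The reactant is `C[C:9](C)=[C:3](C)[CH:2](O)[O:6]O`. C2 carries a hydrogen, a hydroxyl group and the hydroperoxy group, which is attached through O6. Next to it, C3 bears a methyl group and is doubly bonded to C9, and C9 bears two methyl groups. The product is `C[C:9](C)([O:6]O)/[C:3](C)=[CH:2]/O`. There O6 sits on C9, with its hydroxyl end still attached, and C2 keeps its own hydroxyl group. So we can read the changes straight off the board. C2-O6 breaks. C9-O6 forms. C3-C9 drops to a single bond. C2-C3 rises to a double bond. The reacting atoms C2, C3, C9 and O6 form a ring of four atoms at the transition state.

What would one say from the structures alone? The forecaster reasoned that the step should draw on polar character. It reasoned that positive charge on C2 would be spread onto the hydroxyl oxygen and onto C9 as the old carbon-oxygen bond stretches. The forecaster thought that the methyl groups would help at the other terminus too. It therefore expected the cleavage at C2 to come before the closure at C9, and it expected that the path would show two stages through one saddle point. The forecaster argued that charge separation with nothing around the molecule would cost energy, but that the substituents should blunt that cost. It expected a transition state midway between the two ends.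

Now we walk along the path, and we need our conventions on the board: barriers are counted from the minimum at the reactant end of the path; unless something else is named they are given in electronic energy, in the gas phase, at B3LYP-D3(BJ)/def2-SVP. For the bonds, the bond orders are of Wiberg's kind, in the IAO basis.

We look at the top of the climb, where O6 sits between its two carbon partners: 50% into the stretch of the path in which the bonds change, the electronic energy at B3LYP-D3(BJ)/def2-SVP in the gas phase stands at 45.1 kcal/mol above the minimum at the reactant end of the path; C9-O6 is 2.19 Å long (bond order 0.31), C2-O6 is 2.18 Å long (0.30). On the location of the saddle point, the blind forecast that the transition state would be central holds: judged by how far the bond changes have come, the transition state is central.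

Next we ask which of the two carbon-oxygen bonds moves when. The forecast that C2-O6 would change before C9-O6 along the path holds: along the path C9-O6 lags behind C2-O6. As for the number of stages, the forecast that the path would run in two stages does not hold: along the path the bonds change in one stage.

Now we go on to the product end of the stretch and look again at where O6 stands relative to C9 and C2. 99% into the stretch of the path in which the bonds change, the electronic energy at B3LYP-D3(BJ)/def2-SVP in the gas phase stands at 19.1 kcal/mol above the minimum at the reactant end of the path; C9-O6 is 1.52 Å long (bond order 0.85), C2-O6 is 2.42 Å long (0.04).

How high is the step? For the path itself we have a barrier in electronic energy above the minimum at the reactant end of the path at B3LYP-D3(BJ)/def2-SVP in the gas phase that comes to 45.1 kcal/mol. Single points on the same geometries yield a barrier in electronic energy above the minimum at the reactant end of the path at ωB97M-V/def2-TZVP//B3LYP-D3(BJ)/def2-SVP in the gas phase that comes to 50.8 kcal/mol. Regarding the height, the blind forecast of 30.0 kcal/mol for the barrier in electronic energy above the minimum at the reactant end of the path at B3LYP-D3(BJ)/def2-SVP in the gas phase lies 15.1 kcal/mol under the calculated value.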